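On seeing the two structures, the forecaster thought of a dipole on one side and a ring double bond on the other. The step as drawn is `C/[CH:2]=[S+:9]/[O-:1].FC(F)[C:6]1=[CH:3]CCCC1>>C[C@H:2]1[S:9][O:1][C@@H:3]2CCCC[C@:6]12C(F)F`. The step drawn here, read from left to right, is a 1,3-dipolar cycloaddition of a sulfine (a thiocarbonyl oxide) to an alkene. Partner A is `C/[CH:2]=[S+:9]/[O-:1]`, which bears O1, C2 and S9, and partner B is `FC(F)[C:6]1=[CH:3]CCCC1`, which bears C3 and C6.

What can be read off the drawing? In partner A, C2 carries a methyl group and a hydrogen, and the chain runs from C2 through S9 to O1, with formal charges on S9 and O1. In partner B, a ring of six carbons holds the double bond between C6 and C3; C6 carries the difluoromethyl group, and C3 carries a hydrogen. Two bonds form, C2-C6 and O1-C3, and they close a new ring of C2, S9, O1, C3 and C6. C2-S9 drops to a single bond, and so does C6-C3. The ring of six carbons stays, fused to the new ring at C3 and C6.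

How hard should the climb be? The forecaster reasoned that the alkene would have to give up its pi bond and that a quaternary carbon would have to be built. It concluded that the barrier should be set by these two demands on an unactivated alkene.

How long should the two forming bonds be at the transition state? The forecaster reasoned that C2-C6 should be the less developed of the two because C6 would end up as a quaternary centre between the difluoromethyl group and two ring arms. It expected O1-C3 to form more closely at C3, a ring carbon without such a group.

Where on the path should the saddle point lie? With both bonds partly formed and the dipole largely intact, the transition state should stand roughly midway between the two ends, leaning neither way.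

What kind of path does the calculation find? The path runs in one stage.

How long are the forming bonds? The optimised saddle point has a C2-C6 distance of 2.23 Å at the transition state. The forecast of 2.35 Å for C2-C6 was 0.12 Å too long, which counts as a hit. On the oxygen side the same structure shows an O1-C3 distance of 2.15 Å. The forecast of 2.05 Å for O1-C3 was 0.10 Å too short, which counts as a hit. The finished ring closes with a C2-C6 distance of 1.55 Å at the product end of the path and an O1-C3 distance of 1.42 Å.

How far have the bonds come at the saddle point? By bond order is meant the Wiberg bond order in the IAO basis, by charge the IAO charge, at B3LYP-D3(BJ)/def2-SVP. The two new bonds stand with C2-C6 with a bond order of 0.38 at the transition state and O1-C3 with a bond order of 0.33. Along the ring the other bonds show C2-S9 with a bond order of 1.29 and C6-C3 with a bond order of 1.43, and the link between sulfur and oxygen shows S9-O1 with a bond order of 1.13. C2-C6 stands at 39% of its change in bond order, and O1-C3 stands at 34% of its change in bond order. The two forming bonds have made 37% of their change in bond order on average, with a synchronicity of 0.93 at the transition state. The blind forecast that the transition state would be central does not hold: the saddle point is early.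

What does it cost to bring the partners into that shape? Unless something else is named, an energy here is an electronic energy at ωB97M-V/def2-TZVP on geometries from B3LYP-D3(BJ)/def2-SVP in the gas phase, and a barrier is counted from the separated molecules. The electronic distortion energy of partner A at B3LYP-D3(BJ)/def2-SVP in the gas phase, 14.4 kcal/mol, is larger than that of partner B, 12.9 kcal/mol. Once the two meet, the calculation gives an electronic interaction energy of -18.9 kcal/mol between the two distorted partners at the transition state at B3LYP-D3(BJ)/def2-SVP in the gas phase.

Which orbitals face each other, and which way does charge run? Partner A brings the HOMO of partner A at -6.7 eV at B3LYP-D3(BJ)/def2-SVP and the LUMO of partner A at -2.0 eV at B3LYP-D3(BJ)/def2-SVP. Partner B brings the HOMO of partner B at -7.1 eV at B3LYP-D3(BJ)/def2-SVP and the LUMO of partner B at -0.1 eV at B3LYP-D3(BJ)/def2-SVP. The gap from the HOMO of partner A to the LUMO of partner B at B3LYP-D3(BJ)/def2-SVP, 6.6 eV, is larger than the gap from the HOMO of partner B to the LUMO of partner A at B3LYP-D3(BJ)/def2-SVP, 5.1 eV. Partner B has given up 0.09 e of charge at the transition state, and partner A has taken up 0.09 e of charge at the transition state.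

What does the whole step come to, from one end to the other? The two sides of the drawn reaction differ by a reaction energy of -34.2 kcal/mol in electronic energy between the separate, relaxed molecules of the two sides at ωB97M-V/def2-TZVP//B3LYP-D3(BJ)/def2-SVP in the gas phase.

How high is the barrier itself? The barrier in electronic energy above the separated molecules in the gas phase, always with the saddle point and the minima on both sides as optimised at B3LYP-D3(BJ)/def2-SVP, comes to 8.3 kcal/mol at B3LYP-D3(BJ)/def2-SVP, 18.9 kcal/mol at B3LYP-D3(BJ)/def2-TZVP, 13.7 kcal/mol at M06-2X/6-311+G(d,p), 8.4 kcal/mol at PBE0-D3(BJ)/def2-SVP and 20.7 kcal/mol at ωB97M-V/def2-TZVP. The blind forecast of 22.0 kcal/mol for the barrier in electronic energy above the separated molecules at ωB97M-V/def2-TZVP//B3LYP-D3(BJ)/def2-SVP in the gas phase was 1.3 kcal/mol too high, which counts as a hit.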